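Before any number, a sceptic asks what could be known at all. The forecaster saw the structures, the bonds that change, the level and the medium; it saw no energy, no length and no bond order from the calculation. The reaction as drawn is `C[C:3](=[CH2:6])[CH2:4][C:8](C)(C)[CH3:7]>>C[C:8](C)=[CH2:7].C[C:3]([CH3:6])=[CH2:4]`.

In the reactant, C3 carries a methyl group, is double-bonded to C6 and is bonded to C4, a methylene joined to C8. C8 is quaternary: it bears two methyl groups besides C4 and C7, and C7 is a further methyl carbon, the one bearing H7. C6-H7 forms, while C7-H7 and C8-C4 break. C8-C7 rises to a double bond, C3-C4 rises to a double bond, and C6-C3 drops to a single bond. The reacting atoms H7, C7, C8, C4, C3 and C6 form a ring of six atoms at the transition state, and the two products have the same structure.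

What should such a step cost? The forecaster reasoned that a step turning one molecule into two should be endothermic. From that it expected a late transition state. The forecaster thought that the two methyl groups on C8 would weaken C8-C4. It expected the alkene fragment left behind to be well stabilised. The forecaster concluded that the barrier should lie below that of an unsubstituted parent. The forecaster pictured the hydrogen nearly centred between C7 and C6, and it guessed a length for each of the two bonds to it.

Each of these claims needs testing, and an energy needs a stated convention. What follows is electronic energy at ωB97M-V/def2-TZVP on geometries from B3LYP-D3(BJ)/def2-SVP in the gas phase wherever nothing else is named, with each barrier counted from the minimum at the reactant end of the path.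

What separates the two ends of the path? Reactant and fragments stand apart by a 17.9 kcal/mol reaction energy in electronic energy between the minima at the two ends of the path at ωB97M-V/def2-TZVP//B3LYP-D3(BJ)/def2-SVP in the gas phase. And how high is the saddle point itself? The calculation arrives at a barrier in electronic energy above the minimum at the reactant end of the path at ωB97M-V/def2-TZVP//B3LYP-D3(BJ)/def2-SVP in the gas phase that comes to 60.9 kcal/mol. The blind forecast of 52.0 kcal/mol for the barrier in electronic energy above the minimum at the reactant end of the path at ωB97M-V/def2-TZVP//B3LYP-D3(BJ)/def2-SVP in the gas phase was 8.9 kcal/mol too low.

Then the hydrogen, and what must be known there is the geometry on each side of it. The optimised structures have C7-H7 measuring 1.10 Å at the reactant end of the path and C7-H7 measuring 1.42 Å at the transition state. The forecast of 1.36 Å for C7-H7 was 0.06 Å too short, which counts as a hit. On the receiving side, the computed path has C6-H7 measuring 1.10 Å at the product end of the path and C6-H7 measuring 1.37 Å at the transition state. The forecast of 1.40 Å for C6-H7 was 0.03 Å too long, which counts as a hit. Side by side, C6-H7 at the transition state, 1.37 Å, is shorter than C7-H7, 1.42 Å.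

That leaves the carbon-carbon bond that breaks. Here the path shows C8-C4 measuring 1.56 Å at the reactant end of the path and C8-C4 measuring 2.20 Å at the transition state.

What does a length leave open? How much of each bond remains. By bond order is meant the Wiberg bond order in the IAO basis, by charge the IAO charge, at B3LYP-D3(BJ)/def2-SVP. The three bonds that form or break carry a bond order of 0.48 for C6-H7 at the transition state, a bond order of 0.44 for C7-H7 and a bond order of 0.40 for C8-C4. The remaining three show a bond order of 1.38 for C8-C7, a bond order of 1.49 for C3-C4 and a bond order of 1.33 for C6-C3.

And the charges on the atoms? H7 carries 0.13 e on H7 at the reactant end of the path, then 0.15 e on H7 at the transition state. C4 carries -0.24 e on C4 at the reactant end of the path, then -0.30 e on C4 at the transition state.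

How far along is each bond? C6-H7 has covered 50% of the way to its product bond order; C7-H7 has covered 54% of the way to its product bond order; C8-C4 has covered 58% of the way to its product bond order. On average the three forming and breaking bonds stand at 54% of their change in bond order. C7-H7 and C6-H7 are about equally far along at the transition state, and at the transition state, C8-C4 and C7-H7 are about equally far along. The path has a single stage. As for the place of the saddle point on the path, the blind forecast that the transition state would be late does not hold: the saddle point is central.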